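The 4-acetylphenyl member: `CC(=O)c1ccc([C:2]2=[CH:1][CH2:9][CH2:8]2)cc1>>CC(=O)c1ccc([C:2]([CH:1]=[CH2:9])=[CH2:8])cc1`. The trifluoroacetyl member: `O=C(C(F)(F)F)[C:2]1=[CH:1][CH2:9][CH2:8]1>>O=C(C(F)(F)F)[C:2]([CH:1]=[CH2:9])=[CH2:8]`. Each of the two reactions drawn here, read from left to right, is an electrocyclic ring opening of a cyclobutene.

The two structures differ in a single place, the group on C2. In the 4-acetylphenyl member this group is a benzene ring bound to C2 through one ring carbon, with an acetyl group at the para position of that ring. In the trifluoroacetyl member it is a ketone whose carbonyl carbon is bound directly to C2 and carries a trifluoromethyl group. Each reactant is a cyclobutene, a four-membered carbocycle with one double bond in the ring. That double bond joins C1 and C2, while C8 and C9 are the two methylene carbons, C8 bonded to C2 and C9 bonded to C1. In both reactions C9-C8 breaks, and no bond forms between atoms that were apart. C1-C2 drops to a single bond, and C9-C1 and C2-C8 each rise to a double bond. The changed group thus sits on a reacting atom: C2 has two bonds that change order and stands next to C8, one end of the breaking bond. Each product is an open-chain diene, a chain of four carbons running C8, C2, C1, C9, with methylene ends at C8 and C9 and the group on C2.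

The zero of both barriers is the reactant at its lowest located minimum; which barrier is the lower is said only for gaps over 1.0 kcal/mol; the kind of energy and the level stay the same throughout: electronic energy, at B3LYP-D3(BJ)/def2-SVP; one set of geometries, from the gas phase, serves both media. In the gas phase the barrier is 35.5 kcal/mol for the 4-acetylphenyl member and 34.1 kcal/mol for the trifluoroacetyl member, a gap of 1.4 kcal/mol with the trifluoroacetyl member as the lower. In a conductor-like polarizable continuum model of toluene the calculation gives 35.4 kcal/mol for the 4-acetylphenyl member and 33.9 kcal/mol for the trifluoroacetyl member: the trifluoroacetyl member has the lower one, by 1.5 kcal/mol. Going from the gas phase to the conductor-like model of toluene, the barrier of the 4-acetylphenyl member moves by -0.1 kcal/mol, that of the trifluoroacetyl member by -0.2 kcal/mol; the gap, the trifluoroacetyl member's barrier less the 4-acetylphenyl member's, goes from -1.4 kcal/mol to -1.5 kcal/mol: a move of 0.1 kcal/mol. Over 177 counted pairs, made of 120 reactions of this class, a gap moves by 0.1 kcal/mol in the median where a barrier moves by 0.1 kcal/mol (sizes alone), and by 0.2 kcal/mol or less in eight pairs of ten; 110 of the pairs have a gap that is called in the gas phase: in the conductor-like model of toluene the order is kept in 108 of these, turned round in none and too close to call in 2; the count holds this pair too. Where a further pair of the class comes in, the gap in the gas phase stands for the gap in the conductor-like model of toluene, give or take 0.2 kcal/mol in eight cases of ten; the barriers themselves move no further in this class: 0.1 kcal/mol in the median against 0.1 kcal/mol; these numbers are on the change of medium alone, not on how true the continuum model is. This pair's gap moves by 0.1 kcal/mol, within the 0.2 kcal/mol that eight of ten keep; the trifluoroacetyl member has the lower barrier in the gas phase and in the conductor-like model of toluene alike: the order holds.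

How often such an estimate holds was counted on some computed cases of the class; for further cases it may hold less often.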